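`c1ccc(O/[CH:6]=[CH:3]/[O:8][CH2:7][C:2]#[CH:1])cc1>>c1ccc(O[C@@H:6]([CH:1]=[C:2]=[CH2:7])[CH:3]=[O:8])cc1`

`CC(C)(C)/[CH:6]=[CH:3]/[O:8][CH2:7][C:2]#[CH:1]>>CC(C)(C)[C@H:6]([CH:1]=[C:2]=[CH2:7])[CH:3]=[O:8]`

One class holds both reactions shown: taken from left to right as drawn, either one is a propargyl Claisen-type [3,3]-sigmatropic rearrangement to an allene.

The phenoxy member and the tert-butyl member share the same six atoms that carry the bond changes: C1, C2, C7, O8, C3 and C6. On the left-hand side of each stands an open-chain ether. Its oxygen, O8, holds a propargyl chain through C7 on one side, with the triple bond C2-C1 at the chain's end, and on the other side the alkene carbon C3, double-bonded to C6. On the right-hand side of each stands an aldehyde that also carries an allene: C3 is the aldehyde carbon, and C1, C2 and C7 make up the allene, with C7 as its methylene end.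

The new bond is C6-C1, and O8-C7 breaks. C3-O8 rises to a double bond, C7-C2 rises to a double bond, C6-C3 drops to a single bond, and C2-C1 is a double bond on the right-hand side.

The one changed group stands on C6. The phenoxy member has a phenoxy group there, attached through its oxygen; the tert-butyl member has a tert-butyl group, attached through its quaternary carbon. On both sides of each reaction this group sits directly on C6, an atom whose bonds change.

Right-hand side less left-hand side, taken between the reactant and the product, each at its lowest located minimum: that is either member's reaction energy; structures are not part of the comparison: reactants and products are those optimised at B3LYP-D3(BJ)/def2-SVP for both levels; reaction energies are ranked with their signs, the more negative being the lower, and not ranked at 1.0 kcal/mol or less apart; the four reaction energies are electronic energies, computed for the gas phase.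

At M06-2X/def2-TZVP, -21.3 kcal/mol is computed as the reaction energy of the phenoxy member, -18.4 kcal/mol as that of the tert-butyl member; the difference comes to 2.9 kcal/mol, and the lower value belongs to the phenoxy member.

At ωB97M-V/def2-TZVP the reaction energy of the phenoxy member is -24.5 kcal/mol and that of the tert-butyl member -21.3 kcal/mol, so that the phenoxy member lies 3.2 kcal/mol lower.

The difference, the tert-butyl member's reaction energy less the phenoxy member's, is itself a reaction energy: that of a formal exchange, the tert-butyl member's reaction run forwards and the phenoxy member's run backwards.

Between M06-2X/def2-TZVP and ωB97M-V/def2-TZVP the shifts in reaction energy are -3.2 kcal/mol for the phenoxy member, -2.9 kcal/mol for the tert-butyl member; the difference between the two changes by 0.3 kcal/mol, from +2.9 kcal/mol to +3.2 kcal/mol.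

For this class the count runs over 79 pairs, which draw on 54 reactions: a reaction energy shifts by 3.3 kcal/mol in the median, a difference by 0.3 kcal/mol (sizes only); eight in ten differences change by 0.5 kcal/mol at most; a lower member is named at M06-2X/def2-TZVP in 70 pairs; at ωB97M-V/def2-TZVP that member stays lower in 69, gives way in none, and the call is too close in 1; that count includes this pair.

In the case of one more pair from this class, no correction is applied: the difference at M06-2X/def2-TZVP is taken over at ωB97M-V/def2-TZVP, and eight times out of ten that misses by 0.5 kcal/mol or less; in 69 of the 70 ranked pairs the lower member stays the same; the 0.3 kcal/mol of a difference compares with 3.3 kcal/mol for a reaction energy on its own: at least double; agreement between the two settings is counted; the accuracy of either level is a separate matter.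

In this pair the difference changes by 0.3 kcal/mol, within the rule's 0.5 kcal/mol; and the phenoxy member keeps the lower reaction energy from M06-2X/def2-TZVP to ωB97M-V/def2-TZVP.

How often such an estimate holds was counted on some computed cases of the class; for further cases it may hold less often.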